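In the step `C[N+:6](=[CH2:9])[N-:3]C(=O)C(F)(F)F.C/[CH:5]=[CH:8]\[N+](=O)[O-]>>C[N:6]1[CH2:9][C@H:8]([N+](=O)[O-])[C@H:5](C)[N:3]1C(=O)C(F)(F)F`, a trifluoroacetyl group sits on N3, a methyl group on N6, a nitro group on C8 and a methyl group on C5, while C9 is a methylene end. The step drawn here, read from left to right, is a 1,3-dipolar cycloaddition of an azomethine imine to an alkene. The dipole `C[N+:6](=[CH2:9])[N-:3]C(=O)C(F)(F)F` has a chain of three atoms, C9, N6 and N3. C9 is joined to N6 by a double bond, N6 bears the formal positive charge, and N3, singly bonded to N6, bears the formal negative charge. The carbonyl carbon of the trifluoroacetyl group is bonded directly to N3. The alkene `C/[CH:5]=[CH:8]\[N+](=O)[O-]` has its double bond between C5 and C8, with the methyl group and the nitro group drawn on the same side of that bond, and each of these two carbons holds one hydrogen. The product `C[N:6]1[CH2:9][C@H:8]([N+](=O)[O-])[C@H:5](C)[N:3]1C(=O)C(F)(F)F` is a saturated ring of five atoms with two neighbouring nitrogens, neither of which carries a formal charge. Two bonds form: C9-C8 joins the methylene end of the dipole to the carbon bearing the nitro group, and N3-C5 joins the formally negative nitrogen to the carbon bearing the methyl group. C9-N6 drops to a single bond, and C8-C5 drops to a single bond. No bond breaks as drawn. C5 and C8 are each bonded to four different groups in the product and are drawn as stereocentres of defined configuration. N3 is bonded there to three atoms: N6, C5 and the carbonyl carbon. All energies are electronic energies in the gas phase; a reaction energy is the difference between the separate, relaxed molecules of the two sides; the two levels differ in how the energy is computed, not in the structures: the geometries are those of B3LYP-D3(BJ)/def2-SVP. The reaction energy of this step is -46.2 kcal/mol at B3LYP-D3(BJ)/def2-SVP, -36.1 kcal/mol at B3LYP-D3(BJ)/def2-TZVP: a shift of +10.1 kcal/mol. Over 494 counted steps of this class, the shift has a median of +9.0 kcal/mol, eight of ten from +8.1 kcal/mol to +10.1 kcal/mol; this step, one of those counted, lies at the upper end of that span. On a further step of the class, add 9.0 kcal/mol to its reaction energy at B3LYP-D3(BJ)/def2-SVP to estimate the one at B3LYP-D3(BJ)/def2-TZVP, with a margin of 1.1 kcal/mol (how far that span reaches from its median); the margin is on the shift between the two levels alone, not on how accurate either level is. For this step the rule yields -46.2 kcal/mol plus 9.0 kcal/mol, that is -37.2 kcal/mol; at B3LYP-D3(BJ)/def2-TZVP the calculation gives -36.1 kcal/mol; the two values lie 1.1 kcal/mol apart, inside the margin; if the 9.0 kcal/mol is left out, the gap comes to 10.1 kcal/mol. On the same geometries the more reliable ωB97M-V/def2-TZVP gives this step a reaction energy of -47.3 kcal/mol.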